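Here is the step, as drawn: `Cc1ccc2oc(=O)n(Cc3cn(-c4cc[c:3]([Br:4])cc4)nn3)c2c1.[Cu:5]<-1([N:1]2C(CCC2)=[O:6])<-[NH:2](C)CC[NH]1C>>[Cu:5]<-1([N:1]2C(=[O:6])CCC2)([c:3]2ccc(cc2)-n2cc(Cn3c(oc4ccc(cc34)C)=O)nn2)([Br:4])<-[NH:2](CC[NH]1C)C`. Start at the methyl group on the benzene ring of the benzoxazolone, then cross into the fused five-membered ring, which holds a ring oxygen, a carbonyl and a nitrogen. That nitrogen carries a methylene, and the methylene leads to a triazole. A triazole nitrogen carries a second benzene ring, and at the para carbon of that ring sits C3, bonded to Br4. At the start the two drawn molecules lie together as a single complex. The walk ends at the metal. The ligands on Cu5 at the start include dimethylethylenediamine and a deprotonated pyrrolidinone. N1 belongs to the five-membered lactam ring, with O6 as its carbonyl oxygen, and H2 sits on a nitrogen of the diamine chain, which also carries a methyl group. In the drawing Cu5-C3 and Cu5-Br4 form, and C3-Br4 breaks. The step is the cleavage of an aryl-halogen bond at a neutral copper complex, an oxidative addition. At the start the aryl halide lies beside the complex and is not bound to Cu5, so the barrier holds its whole approach. The neural network potential OrbMol v2 gave both energies and geometries. All three points were computed with paired spins, as a singlet.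

The forecaster had the structures, the type of step, the method and a remark on the start, and no number. The forecaster read Cu5 as an electron-rich copper centre carrying few ligands, with the amidate nitrogen N1 giving the main push and the neutral diamine supporting the oxidised metal. It gave any contact from H2 to O6 or Br4 only a small part. The forecaster reasoned that copper resisted giving up further electrons, and it judged the step costly and the product high-lying and crowded. The triazolyl group on the aryl ring seemed a mild help to the breaking bond, though it sat far from the reacting centre. The forecaster also judged that the stacked start had to give up part of its dispersion hold as the complex bent. The forecaster pictured a late saddle, with Cu5, C3 and Br4 in a triangle, Cu5-C3 almost formed and C3-Br4 well stretched.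

The calculation followed the atoms around Cu5 along the path. At the top C3-Br4 stands at 2.20 Å; it is 1.89 Å at the outset and 3.04 Å at the finish. Cu5-C3 is 2.06 Å at the top and 1.90 Å at the finish, and Cu5-Br4 is 2.38 Å at the top and 2.35 Å at the finish. The guess for Cu5-C3 at the saddle point, 1.97 Å, lay 0.09 Å too short, and the guess for C3-Br4 at the saddle, 2.22 Å, turned out 0.02 Å too long. At the top the angle C3-Cu5-Br4 is 59°, at the finish 91°. The angle N1-Cu5-C3 is 99° at the top and 83° at the finish. At the top Cu5-N1 is 1.98 Å, at the finish 1.91 Å. OrbMol v2 approximates ωB97M-V/def2-TZVPD, and a small network taught at that level on like steps corrected its electronic energies. At the top the contact H2···O6 stands at 1.8 Å; it is 1.9 Å at the outset and 2.1 Å at the finish. Gas-phase electronic energy is meant, measured from the first minimum. This step has a barrier that comes to 12.6 kcal/mol. The barrier starts from one conformer and arrangement of the partners, and a lower one may exist. The step ends 3.9 kcal/mol above its start, which leaves 8.7 kcal/mol for the reverse step. This is a single step of the cycle, from a complex taken as already formed. For the barrier the guess came to 30.0 kcal/mol, 17.4 kcal/mol too high. On end minus start the forecaster said 14.0 kcal/mol, which is 10.1 kcal/mol too high. Copper holds one nitrogen of the chelating ligand only loosely at the end of this step.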